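`CO[C@@]1(C)C[C@H:4]2[N:7]=[N:9][C@@H:1]1[CH:3]=[N:2]2`

The question is how high the barrier of this step is, and which numbers can stand for it at one and the same saddle point.

C1 is bonded to N9 of the two-nitrogen bridge, to C3 of the carbon-nitrogen bridge and to the quaternary carbon that bears the methoxy and methyl groups. C4 is bonded to N7, to N2 and to the methylene group attached to that quaternary carbon. The step as drawn is `CO[C@@]1(C)C[C@H:4]2[N:7]=[N:9][C@@H:1]1[CH:3]=[N:2]2>>CO[C@@]1(C)C[CH:4]=[N:2][CH:3]=[CH:1]1.[N:9]#[N:7]`. The step drawn here, read from left to right, is a retro-Diels-Alder loss of dinitrogen from the bicyclic adduct of an azine and an alkene. C1-N9 and N7-C4 break, and dinitrogen leaves. C1-C3 and C4-N2 rise to double bonds, N2-C3 drops to a single bond, and N9-N7 rises to a triple bond.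

From the structures one would expect the adduct to be a shallow minimum, poised to give dinitrogen. The forecaster reasoned that p orbitals developing at C1 and C4 would join the N2-C3 unit. It expected this to stabilise the transition state and ease the barrier. The methoxy and methyl groups should act as spectators. The forecaster expected the step to release energy, mostly from the new triple bond.

What follows is electronic energy at ωB97M-V/def2-TZVP on geometries from B3LYP-D3(BJ)/def2-SVP in the gas phase wherever nothing else is named, with each barrier counted from the reactant at its lowest located minimum. The climb to the saddle point comes out as a 10.6 kcal/mol barrier in electronic energy above the reactant at its lowest located minimum at ωB97M-V/def2-TZVP//B3LYP-D3(BJ)/def2-SVP in the gas phase. The blind forecast of 18.0 kcal/mol for the barrier in electronic energy above the reactant at its lowest located minimum at ωB97M-V/def2-TZVP//B3LYP-D3(BJ)/def2-SVP in the gas phase came out 7.4 kcal/mol too high.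

That figure is bare electronic energy, and the other kinds of energy now follow in turn. The calculation next has an 8.7 kcal/mol barrier in electronic energy with zero-point energy above the reactant at its lowest located minimum at ωB97M-V/def2-TZVP//B3LYP-D3(BJ)/def2-SVP in the gas phase. The step on the ladder after that is an 8.9 kcal/mol barrier in enthalpy above the reactant at its lowest located minimum at ωB97M-V/def2-TZVP//B3LYP-D3(BJ)/def2-SVP in the gas phase.

The free energy of activation is the free energy of the saddle point minus that of the reactant, the quantity that governs the rate of the step. The first entry of this kind is an 8.4 kcal/mol barrier in free energy (harmonic, 1 atm) above the reactant at its lowest located minimum at ωB97M-V/def2-TZVP//B3LYP-D3(BJ)/def2-SVP in the gas phase. A different treatment of the low modes gives an 8.4 kcal/mol barrier in free energy (low modes after Grimme, 1 atm) above the reactant at its lowest located minimum at ωB97M-V/def2-TZVP//B3LYP-D3(BJ)/def2-SVP in the gas phase. The other standard state enters next. With it the two treatments give an 8.4 kcal/mol barrier in free energy (harmonic, 1 M) above the reactant at its lowest located minimum at ωB97M-V/def2-TZVP//B3LYP-D3(BJ)/def2-SVP in the gas phase and an 8.4 kcal/mol barrier in free energy (low modes after Grimme, 1 M) above the reactant at its lowest located minimum at ωB97M-V/def2-TZVP//B3LYP-D3(BJ)/def2-SVP in the gas phase.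

The path also has a minimum of its own at its reactant end, and that is a second place to start the count. From there the calculation has a 10.6 kcal/mol barrier in electronic energy above the minimum at the reactant end of the path at ωB97M-V/def2-TZVP//B3LYP-D3(BJ)/def2-SVP in the gas phase.

What remains is where the step leads. Across the path the calculation has a reaction energy of -36.2 kcal/mol in electronic energy between the minima at the two ends of the path at ωB97M-V/def2-TZVP//B3LYP-D3(BJ)/def2-SVP in the gas phase. A second figure for those two ends is a reaction energy of -33.9 kcal/mol in electronic energy between the minima at the two ends of the path at B3LYP-D3(BJ)/def2-SVP in the gas phase. The third figure is a reaction energy of -35.4 kcal/mol in electronic energy between the separate, relaxed molecules of the two sides at ωB97M-V/def2-TZVP//B3LYP-D3(BJ)/def2-SVP in the gas phase. As for the energy of the whole step, the blind forecast of -55.0 kcal/mol for the reaction energy in electronic energy between the separate, relaxed molecules of the two sides at ωB97M-V/def2-TZVP//B3LYP-D3(BJ)/def2-SVP in the gas phase came out 19.6 kcal/mol too low.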